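Four bonds have to be made or broken in `FC(F)(F)c1cc[nH:7][c:6](=[O:1])c1.[OH2:4]>>FC(F)(F)c1cc[n:7][c:6]([OH:1])c1.[OH2:4]`: H7-O4 and O1-H4 form, while H7-N7 and O4-H4 break. The step drawn here, read from left to right, is a tautomerisation by a 1,3-proton shift over one relay molecule.

The ring of the reactant `O=c1cc(C(F)(F)F)cc[nH]1` has six atoms. In the labelled form `FC(F)(F)c1cc[nH:7][c:6](=[O:1])c1`, N7 bears H7, and its ring neighbour C6 carries O1 through a double bond. The trifluoromethyl group stands on the ring carbon opposite N7, and it is drawn alike on both sides of the arrow. The second partner is water, `[OH2:4]`, whose O4 carries H4. On the other side stands `FC(F)(F)c1cc[n:7][c:6]([OH:1])c1`: here N7 carries no hydrogen, O1 carries the former H4 as a hydroxyl group on C6, and C6-O1 drops to a single bond. The water on that side is `[OH2:4]`. It is one water molecule on each side of the arrow, but its atoms differ: O4 carries H4 on the left and the former H7 on the right. No bond to a carbon atom is made or broken.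

The structures settle which atoms exchange partners. They leave open where the transition state stands on the path and how the four bonds are timed against each other. For the discussion of both, the setting, unless another is named: electronic energy, B3LYP-D3(BJ)/ma-def2-SVP (with p functions on hydrogen), a conductor-like polarizable continuum model of water, with a barrier measured from the complex of the two partners; the geometries were optimised in that medium too. In the same way, by bond order is meant the Wiberg bond order in the IAO basis.

Where on the path does the transition state lie? The transition state is reached at 53% of the stretch of the path in which the bonds change. The atoms to look at there are H7 and H4, each placed between two oxygen or nitrogen atoms: at 53% of the stretch of the path in which the bonds change, the electronic energy at B3LYP-D3(BJ)/ma-def2-SVP (with p functions on hydrogen) in a conductor-like polarizable continuum model of water is 16.0 kcal/mol above the complex of the two partners, with H7-O4 at 1.21 Å (bond order 0.44), O1-H4 at 1.23 Å (0.42), H7-N7 at 1.31 Å (0.44), O4-H4 at 1.21 Å (0.45).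

How high is the climb to this structure? The calculation gives a 16.0 kcal/mol barrier in electronic energy above the complex of the two partners at B3LYP-D3(BJ)/ma-def2-SVP (with p functions on hydrogen) in a conductor-like polarizable continuum model of water. Beside it stands a 16.9 kcal/mol barrier in electronic energy above the complex of the two partners at ωB97M-V/def2-TZVP//B3LYP-D3(BJ)/ma-def2-SVP (with p functions on hydrogen) in a conductor-like polarizable continuum model of water.

How far have the four bonds come at the transition state? The four forming and breaking bonds have made 52% of their change in bond order at the transition state, on average: by that measure (under 40% early, over 60% late) it is central; where it lies on the way, in per cent of the stretch, is another measure.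

And do the bonds change one after the other, or as pairs? Along the path H7-O4 and O1-H4 change together, and along the path H7-N7 and O4-H4 change together. Along the path the bonds change in one stage.

The bonds to read at the next point are H7-N7 and O4-H4, the two that break, beside the new H7-O4 and O1-H4: at 97% of the stretch of the path in which the bonds change, the electronic energy at B3LYP-D3(BJ)/ma-def2-SVP (with p functions on hydrogen) in a conductor-like polarizable continuum model of water is 6.1 kcal/mol above the complex of the two partners, with H7-O4 at 1.00 Å (bond order 0.71), O1-H4 at 1.00 Å (0.70), H7-N7 at 1.72 Å (0.16), O4-H4 at 1.65 Å (0.16). Across the whole path the calculation arrives at a reaction energy of 5.2 kcal/mol in electronic energy between the minima at the two ends of the path at B3LYP-D3(BJ)/ma-def2-SVP (with p functions on hydrogen) in a conductor-like polarizable continuum model of water.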